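I start from the bonds in this step: `[Au+:1]<-1(<-[C:2](#[C:4]1c1c(c(-c2[nH]c(cc2)C(=O)NC2CC2)ccc1)[NH2:5])C)<-[P:3](C)(C(C)(C)C)C(C)(C)C>>[Au:1]([C:4]1=[C:2]([NH2+:5]c2c(cccc12)-c1ccc(C(=O)NC2CC2)[nH]1)C)<-[P:3](C(C)(C)C)(C)C(C)(C)C`. As the drawing has it, C2-N5 forms, and Au1-C2 breaks. C2 carries a methyl group, C4 carries a benzene ring, and N5 is an amine on the neighbouring carbon of that ring. The step is the closure of a five-membered ring by a neighbouring heteroatom on a gold-bound alkyne. The new ring holds N5, C2, C4 and the benzene carbons that bear N5 and C4, and it is fused to the benzene ring. The geometries and energies come from OrbMol v2 (a neural network potential). What sits on the metal? In the starting complex Au1 carries di-tert-butylmethylphosphine. The alkyne also sits side-on at Au1, through C2 and C4. The system is a singly charged cation, computed without a counterion. I note the rest of the molecule too: the benzene carbon beside the one bearing N5 holds a pyrrole, and that pyrrole bears a cyclopropyl amide.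

The drawing leaves me some questions. How far apart are C2 and N5 in the transition structure? How far has Au1 left C2 by then? Where does Au1 settle on C4? What happens to the alkyne carbons? How does the angle at C4 open?

C2-N5 runs from 2.30 Å at the saddle to 1.51 Å in the second minimum. At the transition state Au1-C2 stands at 2.72 Å; it is 2.30 Å in the first minimum and 3.06 Å in the second minimum. Au1-C4 moves from 2.31 Å through 2.11 Å in the transition state to 2.07 Å. In the first minimum C4-C2 is 1.22 Å, at the saddle point 1.26 Å, in the second minimum 1.34 Å. The angle Au1-C4-C2 reads 105° in the transition structure, against 74° in the first minimum and 127° in the second minimum.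

Now I turn to the energies. OrbMol v2 approximates ωB97M-V/def2-TZVPD; a small network trained at this level on like steps corrected its electronic energies. The electronic energies hold no zero-point energy. Barriers are counted from the starting minimum, in gas-phase electronic energy, save where noted. I read a barrier that comes to 17.1 kcal/mol in electronic energy. The barrier comes from a single starting conformer. The step also carries a return barrier of 23.0 kcal/mol in electronic energy. The second minimum sits 5.9 kcal/mol below the first in electronic energy. Next I note a barrier of 17.2 kcal/mol in free energy (298 K, one atmosphere, low modes after Grimme). Thermal terms were taken from the uncorrected potential. In free energy at 298 K, the end minus the start is -2.5 kcal/mol.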